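Two partners, so I read the groups. `CC(C)(C)[C:6]#[N+:9][N-:8]C` has a tert-butyl group on C6. C6 is triple-bonded to N9, and N9 carries the formal plus charge. N8 sits next to N9, carries the formal minus charge and bears a methyl group. So this partner is a chain of three heavy atoms, C6, N9 and N8, with a charge on each nitrogen. `C[N:4]=[CH2:3]` has a methyl group on N4, and N4 is double-bonded to C3, a methylene end. C3 carries two hydrogens and nothing else.

The drawn product is `CC(C)(C)[C:6]1=[N:9][N:8](C)[CH2:3][N:4]1C`. I compare the two sides. C6 now holds N4. N8 now holds C3. Two bonds form: C6-N4 and N8-C3. N4-C3 drops to a single bond. C6-N9 is drawn double on the product side. The product as drawn carries no formal charges. It holds a five-membered ring, with the tert-butyl group on C6 and methyl groups on N4 and N8.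

The step drawn here, read from left to right, is a 1,3-dipolar cycloaddition of a nitrile imine to an imine.

What I need now is a place, a height and a sequence for those two bonds. I settle the terms. The level is B3LYP-D3(BJ)/def2-SVP in the gas phase, the energies are given in electronic energy and a barrier is counted from the complex of the two partners, unless something else is named. The bond orders are of Wiberg's kind, in the IAO basis and the charges are IAO charges. The path runs in one stage.

Where does the transition state lie? The transition state is reached at 24% of the stretch of the path in which the bonds change.

The atom pairs to look at are C6 with N4 and N8 with C3. 25% into the stretch of the path in which the bonds change, the electronic energy at B3LYP-D3(BJ)/def2-SVP in the gas phase stands at 6.6 kcal/mol above the complex of the two partners; C6-N4 is 2.11 Å long (bond order 0.30), N8-C3 is 2.42 Å long (0.20).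

In the calculation the climb comes out as a 6.6 kcal/mol barrier above the complex of the two partners, in electronic energy at B3LYP-D3(BJ)/def2-SVP in the gas phase. Beside it stands an 8.5 kcal/mol barrier above the complex of the two partners, in electronic energy at ωB97M-V/def2-TZVP//B3LYP-D3(BJ)/def2-SVP in the gas phase.

How far have the two forming bonds come at the transition state? Early or late is judged here by the bond orders: on average the two forming bonds have come 22% of their way at the transition state (early under 40%, late over 60%), which makes it early; the place on the way, in per cent of the stretch, is a second measure.

Do C6-N4 and N8-C3 change together or one after the other? Along the path C6-N4 changes before N8-C3.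

At which place does each bond reach the middle of its change? C6-N4 has made half of its change by 36% of the stretch of the path in which the bonds change. N8-C3 has made half of its change by 54% of that stretch.

Next I look at C6-N4 and N8-C3 once more. 99% into the stretch of the path in which the bonds change, the electronic energy at B3LYP-D3(BJ)/def2-SVP in the gas phase stands at 44.4 kcal/mol below the complex of the two partners; C6-N4 is 1.44 Å long (bond order 1.03), N8-C3 is 1.48 Å long (0.97).

At 99% of that stretch the path is not yet at its end: the energy there lies 9.4 kcal/mol above the minimum at the product end of the path. The calculation gives a reaction energy of -53.8 kcal/mol between the minima at the two ends of the path, in electronic energy at B3LYP-D3(BJ)/def2-SVP in the gas phase.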